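`COC(=O)C[C:7]#[N+:3][S-:6].N#CC[N:1]=[CH2:2]`

On the left, a methylene group bearing a methyl ester sits on C7 of one molecule, and a cyanomethyl group sits on N1 of the other, whose C2 is an unsubstituted methylene end: `COC(=O)C[C:7]#[N+:3][S-:6].N#CC[N:1]=[CH2:2]>>COC(=O)C[C:7]1=[N:3][S:6][CH2:2][N:1]1CC#N`. The step drawn here, read from left to right, is a 1,3-dipolar cycloaddition of a nitrile sulfide to an imine.

The nitrile sulfide is an open chain of three labelled atoms, C7, N3 and S6, with C7 triply bonded to N3, a formal positive charge on N3 and a formal negative charge on S6. The imine brings two reacting atoms, N1 and C2, joined by a double bond. The product is one neutral molecule built on a five-membered ring of C7, N3, S6, C2 and N1. Two bonds are new on the product side: C7-N1 and S6-C2. No bond is gone outright: C7-N3, drawn triple on the left, is drawn double on the right, and N1-C2 drops to a single bond. The formal charges on N3 and S6 are gone. On the product side N1 is bonded to three carbons, and S6, a terminal atom on the left, links N3 to C2.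

Reaction energies are differences between the separate, relaxed molecules of the two sides; the two levels differ in how the energy is computed, not in the structures: the geometries are those of B3LYP-D3(BJ)/def2-SVP; electronic energies in the gas phase are used throughout. From M06-2X/def2-TZVP to ωB97M-V/def2-TZVP this step's reaction energy goes from -48.6 kcal/mol to -53.0 kcal/mol; the shift is -4.4 kcal/mol. Within the class, over 71 counted steps, the same change of level shifts the reaction energy by -4.5 kcal/mol in the median, by -5.2 kcal/mol to -3.7 kcal/mol in eight of ten; this step, not one of those counted, lies inside that span. With a further step of this class in hand, take 4.5 kcal/mol off the value at M06-2X/def2-TZVP, and the result estimates that step's reaction energy at ωB97M-V/def2-TZVP, usually to within 0.8 kcal/mol (how far that span reaches from its median); it is the shift's spread that the margin measures: how near either level comes to the true value is another matter. Worked on this step, -48.6 kcal/mol less 4.5 kcal/mol makes -53.1 kcal/mol; the value computed at ωB97M-V/def2-TZVP is -53.0 kcal/mol; the difference, 0.1 kcal/mol, is inside the margin; without the median shift the two values lie 4.4 kcal/mol apart.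

How often such an estimate holds was counted on some computed cases of the class; for further cases it may hold less often.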